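A: The forecaster had only the drawn structures, the four bonds that change, and the question. No energy and no geometry of the saddle point lay before it. The reactant is `[H]/N=[CH:2]\C[NH:1][CH:5]=O`, and the products are `[H]/N=[C:2]1\C[NH:1]1` and `O=[CH2:5]`.

B: Read the bonds off for me.

A: N1-C2 forms and gives a three-membered ring. N1-C5 breaks, which detaches the formyl carbon from nitrogen. C2-H2 breaks and C5-H2 forms, so the hydrogen of C2 sits on C5 in the product. The four reacting atoms N1, C2, H2 and C5 make a four-membered ring at the saddle point.

B: How did the forecaster argue from there?

A: The forecaster reasoned that the lone pair on N1 is shared with the carbonyl group in the reactant and that this stabilisation would have to be given up. It reasoned that N1 would be a poor nucleophile and that C2 would be only a weak electrophile. It expected a small ring with an exocyclic imine to be costly to build. The forecaster concluded that the reaction should cost much energy and that the barrier should stand above usual pericyclic values.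

B: And the look of the transition state?

A: The forecaster inferred that the saddle point would look like the products. It expected the new ring bond to be mostly made and the amide bond mostly broken. It guessed both to be stretched beyond ordinary single bonds.

B: Geometry next, then. What distances does the calculation give?

A: The calculation gives 1.45 Å for C5-H2 and 1.51 Å for N1-C2 and 1.44 Å for C2-H2 and 1.58 Å for N1-C5 at the transition state.

B: Distances alone say nothing of how far each bond has changed. What scale do you use?

A: A word on terms: by bond order is meant the Wiberg bond order in the IAO basis, by charge the IAO charge, at B3LYP-D3(BJ)/def2-SVP on the data set's geometries. On the two bonds to nitrogen the calculation gives a bond order of 0.78 for N1-C2 at the transition state and a bond order of 0.73 for N1-C5. On how far each has come: N1-C2 stands at 70% of its change in bond order, and N1-C5 stands at 40% of its change in bond order.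

B: And the two bonds to H2?

A: For these, C5-H2 stands at 46% of its change in bond order, and C2-H2 stands at 58% of its change in bond order. Over the whole set, on average the four forming and breaking bonds stand at 53% of their change in bond order.

B: Now the energies. Under what convention?

A: The convention: what follows is electronic energy at B3LYP-D3/TZVP in the gas phase wherever nothing else is named, with each barrier counted from the reactant as the data set optimised it on its own. The energies are the RGD1 data set's own, at B3LYP-D3/TZVP; the set assigned the saddle point to this reaction with a trained classifier and reports no path followed from it at a DFT level; bond orders and charges are ours, at B3LYP-D3(BJ)/def2-SVP on the data set's geometries. The calculation gives a barrier of 103.6 kcal/mol in electronic energy at B3LYP-D3/TZVP in the gas phase (above the reactant as the data set optimised it on its own).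

B: And the two sides against each other?

A: The calculation gives a reaction energy of 61.1 kcal/mol in electronic energy at B3LYP-D3/TZVP in the gas phase (between the molecules of the two sides, each as the data set optimised it on its own). For the back reaction it gives a 42.5 kcal/mol reverse barrier in electronic energy at B3LYP-D3/TZVP in the gas phase (above the separate products, each as the data set optimised it on its own).

B: Then go through the guesses one by one. The barrier?

A: On the height: the blind forecast of 65.0 kcal/mol for the barrier in electronic energy at B3LYP-D3/TZVP in the gas phase (above the reactant as the data set optimised it on its own) came out 38.6 kcal/mol too low.

B: The position of the saddle point?

A: On that point, the blind forecast that the transition state would be late does not hold: the saddle point is central.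

B: The ring bond?

A: For the distance between nitrogen and the imine carbon, the blind forecast of 1.75 Å for N1-C2 at the transition state came out 0.24 Å too long.

B: And the amide bond?

A: For that distance, the forecast of 1.95 Å for N1-C5 came out 0.37 Å too long.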